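I start with the frontier orbitals, and for those the two molecules need names: partner A is `[CH2:5]=[N+:4]([O-:2])CC(=O)OC`, which bears O2, N4 and C5, and partner B is `[CH2:7]=[N:1]C1CC1`, which bears N1 and C7. For partner A the calculation places the HOMO of partner A at -6.1 eV at B3LYP-D3(BJ)/def2-SVP and the LUMO of partner A at -0.7 eV at B3LYP-D3(BJ)/def2-SVP. Partner B has the HOMO of partner B at -7.0 eV at B3LYP-D3(BJ)/def2-SVP and the LUMO of partner B at -0.3 eV at B3LYP-D3(BJ)/def2-SVP. Which filled orbital stands closer to the empty orbital of the other molecule? The gap from the HOMO of partner A to the LUMO of partner B at B3LYP-D3(BJ)/def2-SVP, 5.8 eV, is smaller than the gap from the HOMO of partner B to the LUMO of partner A at B3LYP-D3(BJ)/def2-SVP, 6.2 eV.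

Now the drawing: `COC(=O)C[N+:4](=[CH2:5])[O-:2].C1CC1[N:1]=[CH2:7]>>COC(=O)C[N:4]1[CH2:5][CH2:7][N:1](C2CC2)[O:2]1`. As drawn, from left to right, this step is a 1,3-dipolar cycloaddition of a nitrone to an imine. This way round is one of two ways in which these two partners could add; calculation alone does not settle which way such partners take in an experiment.

Partner A has a formal plus charge on N4 and a formal minus charge on O2, and C5 is a methylene end double-bonded to N4. The ester group sits one carbon away from N4. Partner B carries a cyclopropyl group on N1, and C7 is a methylene end double-bonded to N1. Two bonds must form, C5-C7 and O2-N1. C5-N4 drops to a single bond, and C7-N1 drops to a single bond. The product carries a five-membered ring.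

Before going on, by bond order is meant the Wiberg bond order in the IAO basis, at B3LYP-D3(BJ)/def2-SVP. How long are the forming bonds at the saddle point, how far has each come, and where does that point lie between the two ends of the path?

The exo transition state in the calculation has 1.93 Å for C5-C7 and 2.29 Å for O2-N1 at the transition state. In the finished ring the same pair stands with C5-C7 at 1.55 Å at the product end of the path and O2-N1 at 1.51 Å. At the transition state, C5-C7 is further along than O2-N1: the bond order of C5-C7 at the transition state, 0.53, is larger than that of O2-N1, 0.28. C5-C7 has made 54% of its change in bond order at the transition state, and O2-N1 has made 32% of its change in bond order. On average the two forming bonds stand at 43% of their change in bond order, and this is a central transition state. The two drawn double bonds stand at this point with a C5-N4 bond order of 1.26 at the transition state and a C7-N1 bond order of 1.47.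

What motion carries the atoms across the saddle point? The optimised structure shows a single imaginary frequency of 472i cm-1, and of the stretching of the two forming bonds in the imaginary mode, C5-C7 makes up 90%. How many stages does the path have? The path has a single stage.

How high is the climb? The setting, unless another is named: free energy (harmonic, 1 M), PBE0-D3(BJ)/def2-TZVP//B3LYP-D3(BJ)/def2-SVP, the gas phase, with a barrier measured from the complex of the two partners. The climb comes out as a 23.4 kcal/mol barrier at PBE0-D3(BJ)/def2-TZVP//B3LYP-D3(BJ)/def2-SVP in the gas phase, in free energy (harmonic, 1 M), above the complex of the two partners.

What does it cost to bend each partner into shape? The electronic distortion energy of partner A at B3LYP-D3(BJ)/def2-SVP in the gas phase, 17.7 kcal/mol, is larger than that of partner B, 10.7 kcal/mol. In the balance of that bending, the 17.7 kcal/mol of electronic energy to distort partner A, the 10.7 kcal/mol of electronic energy to distort partner B and the electronic interaction energy of -16.2 kcal/mol between them add up to the barrier of 12.2 kcal/mol in electronic energy above the separated molecules at B3LYP-D3(BJ)/def2-SVP in the gas phase.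

Where does the step end? The step closes with a 7.3 kcal/mol reaction energy at PBE0-D3(BJ)/def2-TZVP//B3LYP-D3(BJ)/def2-SVP in the gas phase, in free energy (harmonic, 1 M), between the minima at the two ends of the path.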